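Begin with what the drawing shows. In `COC(=O)CN1C(=O)[CH:6]=[CH:2]C1=O` the reacting carbons C6 and C2 are joined by a double bond inside a five-membered imide ring, and each of them sits next to a ring carbonyl group. The ring nitrogen carries a methylene group that leads to a methyl ester, away from the reacting atoms. The other molecule, `[N-:8]=[N+:9]=[O:7]`, is a chain of three atoms: N8 with a formal negative charge at one end, O7 at the other end, and N9 with a formal positive charge between them.

What has to happen to reach `COC(=O)CN1C(=O)[C@@H:6]2[O:7][N:9]=[N:8][C@@H:2]2C1=O`? The bond O7-C6 forms and the bond N8-C2 forms, so a second ring is fused onto the imide. C6-C2 drops to a single bond, and O7-N9 drops to a single bond as well. At the saddle point the reacting atoms form a ring of five atoms.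

A sceptic asks at once where the geometries come from. The saddle point and the minima on both sides were optimised at B3LYP-D3(BJ)/def2-SVP; every other level named below is a single point on those structures. Before any energy, the convention must be fixed: what follows is electronic energy at B3LYP-D3(BJ)/def2-SVP in the gas phase wherever nothing else is named, with each barrier counted from the separated molecules.

How high is the barrier, and what number does each level attach to it? Here the computed answer is that with the saddle point and the minima on both sides kept as optimised at B3LYP-D3(BJ)/def2-SVP, the barrier in electronic energy above the separated molecules in the gas phase comes to 23.7 kcal/mol at B3LYP-D3(BJ)/def2-SVP, 29.5 kcal/mol at B3LYP/def2-SVP, 27.6 kcal/mol at B3LYP-D3(BJ)/def2-TZVP, 28.1 kcal/mol at M06-2X/6-311+G(d,p) and 28.5 kcal/mol at ωB97M-V/def2-TZVP.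

What belongs to the dispersion term alone? In the calculation, at B3LYP-D3(BJ)/def2-SVP, in electronic energy, the D3(BJ) dispersion term lowers the barrier, counted from the separated molecules, by 5.7 kcal/mol.

And the reaction energy, is the ring closure paid back? The geometry's own level yields a reaction energy in electronic energy between the separate, relaxed molecules of the two sides at B3LYP-D3(BJ)/def2-SVP in the gas phase that comes to -3.4 kcal/mol. With the dispersion term left off one finds a reaction energy in electronic energy between the separate, relaxed molecules of the two sides at B3LYP/def2-SVP//B3LYP-D3(BJ)/def2-SVP in the gas phase that comes to 1.2 kcal/mol. The next single point has a reaction energy in electronic energy between the separate, relaxed molecules of the two sides at B3LYP-D3(BJ)/def2-TZVP//B3LYP-D3(BJ)/def2-SVP in the gas phase that comes to 0.1 kcal/mol. Then comes a reaction energy in electronic energy between the separate, relaxed molecules of the two sides at M06-2X/6-311+G(d,p)//B3LYP-D3(BJ)/def2-SVP in the gas phase that comes to -8.8 kcal/mol, and finally a reaction energy in electronic energy between the separate, relaxed molecules of the two sides at ωB97M-V/def2-TZVP//B3LYP-D3(BJ)/def2-SVP in the gas phase that comes to -8.1 kcal/mol.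

What remains is the shift of the barrier against the geometry's own level, taken in the same order of levels. To start, in electronic energy in the gas phase, the change from B3LYP-D3(BJ)/def2-SVP to B3LYP-D3(BJ)/def2-TZVP//B3LYP-D3(BJ)/def2-SVP raises the barrier, counted from the separated molecules, by 3.9 kcal/mol. Next, in electronic energy in the gas phase, the change from B3LYP-D3(BJ)/def2-SVP to M06-2X/6-311+G(d,p)//B3LYP-D3(BJ)/def2-SVP raises the barrier, counted from the separated molecules, by 4.4 kcal/mol. For the remaining level, in electronic energy in the gas phase, the change from B3LYP-D3(BJ)/def2-SVP to ωB97M-V/def2-TZVP//B3LYP-D3(BJ)/def2-SVP raises the barrier, counted from the separated molecules, by 4.7 kcal/mol.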